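The forecaster thought at once of a three-atom dipole adding across a carbon-carbon double bond in a single event. It reasoned that the aldehyde group would polarise the alkene toward attack at the carbon remote from the carbonyl. The forecaster argued that the azide's filled orbital should weigh heaviest on the nitrogen that carries silicon. The strongest contact was therefore expected between that nitrogen and the methyl-bearing carbon, and the other contact was expected to stay at a greater distance.

What about the height of the climb? The forecaster judged that the barrier should be an ordinary one for an azide meeting an alkene with one carbonyl group. It reasoned that the methyl group and the single activating group would keep the barrier from being lower.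

And where on the path would the saddle point lie? The forecaster pictured both new bonds at an intermediate stage of their shortening, so it concluded that the transition state should count as central.

The structures themselves set the frame. To name the two molecules, partner A is `C[Si](C)(C)[N:1]=[N+:5]=[N-:6]`, which bears N1, N5 and N6, and partner B is `C/[CH:8]=[CH:2]/C=O`, which bears C2 and C8. The whole change is written as `C[Si](C)(C)[N:1]=[N+:5]=[N-:6].C/[CH:8]=[CH:2]/C=O>>C[Si](C)(C)[N:1]1[N:5]=[N:6][C@H:2](C=O)[C@H:8]1C`. N1 carries the trimethylsilyl group, C8 carries the methyl group and C2 carries the aldehyde group. N1-C8 forms and N6-C2 forms, so a triazoline ring closes, with N5 as its remaining member.

How does the path run between these ends? In the calculation, the path runs in one stage, and the saddle point on it, with the aldehyde's carbonyl group s-cis to the reacting carbon-carbon double bond, has a single imaginary frequency of 483i cm-1.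

How long is the bond from the silylated nitrogen at that point? The optimised structure has N1-C8 measuring 1.96 Å at the transition state. On this distance, the forecast of 2.05 Å for N1-C8 came out 0.09 Å too long, which counts as a hit.

The same question goes to the contact at the aldehyde-bearing carbon. The geometry shows N6-C2 measuring 2.24 Å. The forecast of 2.30 Å for N6-C2 came out 0.06 Å too long, which counts as a hit.

How much bonding do these distances carry? A convention comes in here: the charges are IAO charges and the bond orders are of Wiberg's kind, in the IAO basis, at B3LYP-D3(BJ)/def2-SVP. By that count, N1-C8 has covered 48% of the way to its product bond order at the transition state, and N6-C2 has covered 33% of the way to its product bond order. The calculation adds that on average the two forming bonds stand at 41% of their change in bond order. Regarding the place of the saddle point on the path, the blind forecast that the transition state would be central holds: the transition state is central.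

What does reaching this geometry cost each molecule? For all that comes next, energies are given in electronic energy at ωB97M-V/def2-TZVP//B3LYP-D3(BJ)/def2-SVP in the gas phase, unless something else is named, and a barrier is counted from the complex of the two partners. Bending the azide takes 24.4 kcal/mol of electronic energy to distort partner A into its transition-state shape at B3LYP-D3(BJ)/def2-SVP in the gas phase. The enal takes 11.8 kcal/mol of electronic energy to distort partner B into its transition-state shape at B3LYP-D3(BJ)/def2-SVP in the gas phase. Set against both stands an electronic interaction energy of -23.6 kcal/mol between the two distorted partners at the transition state at B3LYP-D3(BJ)/def2-SVP in the gas phase.

How high, finally, is the climb? The saddle point stands at a 24.2 kcal/mol barrier in electronic energy above the complex of the two partners at ωB97M-V/def2-TZVP//B3LYP-D3(BJ)/def2-SVP in the gas phase. For this height, the blind forecast of 23.0 kcal/mol for the barrier in electronic energy above the complex of the two partners at ωB97M-V/def2-TZVP//B3LYP-D3(BJ)/def2-SVP in the gas phase came out 1.2 kcal/mol too low, which counts as a hit.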